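`[Pd:5]<-1([c:6]2ccc(-c3cc4CCCCn4n3)nc2)(<-[CH2:4]=[CH2:3]1)([Br:2])<-[P:1](C(C)(C)C)(C)C(C)(C)C>>[Pd:5]<-12(<-[c:6]3(cnc(-c4nn5c(c4)CCCC5)c[cH]31)[CH2:3][CH2:4]2)(<-[P:1](C(C)(C)C)(C)C(C)(C)C)[Br:2]`

Start at the far end of the drawing, with the six-membered ring that holds four methylene groups. It is fused to a five-membered ring with two bonded nitrogens, and that ring carries a pyridine ring on one of its carbons. Walk around the pyridine, past its nitrogen, which has no bond to the metal, and you reach C6, the ring carbon bonded to Pd5. Ethene, made of C3 and C4, sits side-on on the same metal. In the starting complex Pd5 bears di-tert-butylmethylphosphine and bromide. The change drawn is an insertion of an alkene into a bond between palladium and an aryl carbon. As drawn, C6-C3 forms, Pd5-C3 breaks, Pd5-C6 loosens and C4-C3 drops from a double to a single bond. In the end drawing, C3 is bonded to C6 and to C4, and C4 is bonded to Pd5, which gives a two-carbon link between the ring and the metal. The origin of geometries and energies is a neural network potential named OrbMol v2.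

The drawing leaves a few things open for me. Which ligand stands across from which on Pd5? Where does the alkene lie at the start? How far along is the new bond at the transition state? Does the pyridine ring keep any hold on Pd5 once the link exists? Do the phosphine and the bromide feel the change?

At the start C6 stands across Pd5 from Br2, at the end C4 from P1; forms with the ligands rearranged were left out. At the start the alkene already lies in the plane of the other ligands, and the cost of turning it from an upright form is not counted.

Now the shape at the three points. C6-C3 runs from 2.67 Å through 1.97 Å at the transition state to 1.52 Å. In the reactant form Pd5-C6 is 2.01 Å, at the saddle point 2.11 Å. Pd5-C3 measures 2.37 Å in the transition state, against 2.41 Å in the reactant form and 2.69 Å in the product form. Pd5-C4 is 2.09 Å at the saddle point and 2.03 Å in the product form, and at the transition state C4-C3 stands at 1.42 Å; it is 1.35 Å in the reactant form and 1.51 Å in the product form. The ring that moved stays on Pd5 at the end, side-on through C6 and its neighbour. Then the two other ligands on the metal: at the transition state Pd5-P1 measures 2.38 Å; it is 2.32 Å in the reactant form and 2.48 Å in the product form. Pd5-Br2 is 2.55 Å in the reactant form, 2.49 Å in the transition structure and 2.45 Å in the product form.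

OrbMol v2 imitates ωB97M-V/def2-TZVPD, and a small network trained at this level on like steps corrected its electronic energies. What does the climb cost, and where does the step end up? Gas-phase electronic energy is meant, counted from the starting minimum. This step carries a 12.9 kcal/mol barrier. One starting conformer lies behind the barrier. Counted from the start, the final form is 8.3 kcal/mol lower, leaving 21.2 kcal/mol for the reverse step.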